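`C=CC[N+:3](=[CH2:7])[O-:6].CS[C:5]#[CH:2]>>C=CC[N:3]1[CH2:7][CH:2]=[C:5](SC)[O:6]1`

`C=CC[N+:3](=[CH2:7])[O-:6].C[C:5]#[CH:2]>>C=CC[N:3]1[CH2:7][CH:2]=[C:5](C)[O:6]1`

The two reactions drawn here belong to one class: read from left to right, each is a 1,3-dipolar cycloaddition of a nitrone to an alkyne.

The single change between the two structures is the group on C5: the methylthio member has a methylthio group there, bonded through sulfur, and the methyl member has a methyl group. Everything else is shared. The nitrone carries an allyl group on N3, a double bond from N3 to the methylene carbon C7, a positive formal charge on N3 and a negative one on O6. The alkyne is terminal: C2 holds a hydrogen, C5 holds the varied group, and a triple bond joins them. Two bonds form, C7-C2 and O6-C5. No bond breaks outright. C7-N3 drops to a single bond, and C2-C5 goes from triple to double. The formal charges on N3 and O6 are gone in the products. The varied group sits directly on a reacting atom: C5 is one of the two alkyne carbons and gains the new bond to O6. Each product is a five-membered ring running N3, C7, C2, C5, O6, with its double bond between C2 and C5 and with N3 bonded to O6. The allyl group stays on N3 with its own double bond untouched, and the varied group stays on C5.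

A barrier means, for both members, the height above the separated molecules; one set of geometries, from B3LYP-D3(BJ)/def2-SVP, serves both levels; electronic energy and the gas phase hold for every barrier here; which barrier is the lower is said only for gaps over 1.0 kcal/mol.

The methylthio member's barrier stands at 5.1 kcal/mol and the methyl member's at 7.7 kcal/mol at B3LYP-D3(BJ)/def2-SVP: the two lie 2.6 kcal/mol apart, and the methylthio member has the lower barrier.

The barriers at ωB97M-V/def2-TZVP are 11.5 kcal/mol for the methylthio member and 12.3 kcal/mol for the methyl member, a gap of 0.8 kcal/mol: too close to call.

The barriers move by +6.4 kcal/mol for the methylthio member and by +4.6 kcal/mol for the methyl member between B3LYP-D3(BJ)/def2-SVP and ωB97M-V/def2-TZVP; with its sign, as the methyl member's barrier less the methylthio member's, the gap reads +2.6 kcal/mol and then +0.8 kcal/mol: a move of 1.8 kcal/mol.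

With 258 pairs of 264 reactions of this class counted, the same change of level moves a barrier by 4.9 kcal/mol in the median and a pair's gap by 0.5 kcal/mol, sizes without sign; eight of ten gaps move by 1.0 kcal/mol or less; among the 180 pairs with a called gap at B3LYP-D3(BJ)/def2-SVP the order is the same at ωB97M-V/def2-TZVP for 148, the other way round for 1 and too close to call for 31; the count holds this pair too.

If a further pair of this class is in question, what the gap is at B3LYP-D3(BJ)/def2-SVP serves as the estimate at ωB97M-V/def2-TZVP, and 1.0 kcal/mol is what eight of ten keep within; the barriers themselves move at least twice as far: 4.9 kcal/mol in the median against 0.5 kcal/mol; none of these numbers says how accurate either level is.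

This pair's own move of the gap, 1.8 kcal/mol, lies beyond the 1.0 kcal/mol of eight in ten; the order of the two is called at B3LYP-D3(BJ)/def2-SVP and too close to call at ωB97M-V/def2-TZVP.

How often such an estimate holds was counted on some computed cases of the class; for further cases it may hold less often.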